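`CCOC(=O)[C:3]#[N+:1][O-:5].CCO[C:9]#[CH:4]`

Let us start with what stands on the board. C3 carries the ester group and is bonded to N1, which bears a formal positive charge and is bonded to O5, which bears a formal negative charge. In the other molecule, C9 carries the ethoxy group, and C4, at the far end of the triple bond, carries one hydrogen. We write the whole step out: `CCOC(=O)[C:3]#[N+:1][O-:5].CCO[C:9]#[CH:4]>>CCOC(=O)[c:3]1[n:1][o:5][c:9](OCC)[cH:4]1`. Two bonds form, C3-C4 and O5-C9, and the new ring holds C3, N1, O5, C9 and C4. As drawn, from left to right, this step is a 1,3-dipolar cycloaddition of a nitrile oxide to an alkyne.

What height should we give this step from the structures alone? The forecaster reasoned that the ester group on C3 would lower the empty frontier orbital of the dipole. It reasoned that the ethoxy group on C9 would raise the filled frontier orbital of the alkyne. The forecaster judged the partners well matched, and it expected a barrier below that of an unactivated pair. For the overall energy, the forecaster reasoned that two new single bonds would replace two pi bonds. It expected the loss of the triple bond and the stabilisation of the new ring to release energy.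

Now to the height of the step: here the level is ωB97M-V/def2-TZVP//B3LYP-D3(BJ)/def2-SVP in the gas phase, energies are told in electronic energy and a barrier is measured from the separated molecules, save where something else is named. The calculation finds a barrier that comes to 11.1 kcal/mol above the separated molecules, in electronic energy at ωB97M-V/def2-TZVP//B3LYP-D3(BJ)/def2-SVP in the gas phase. The blind forecast of 13.0 kcal/mol for the barrier in electronic energy above the separated molecules at ωB97M-V/def2-TZVP//B3LYP-D3(BJ)/def2-SVP in the gas phase turned out 1.9 kcal/mol too high, which counts as a hit.

We can now walk through the kinds of energy. Zero-point energy is the vibrational energy that a molecule keeps even in its lowest state. With that term on the board we have a barrier that comes to 11.2 kcal/mol above the separated molecules, in electronic energy with zero-point energy at ωB97M-V/def2-TZVP//B3LYP-D3(BJ)/def2-SVP in the gas phase. Next comes a barrier that comes to 11.1 kcal/mol above the separated molecules, in enthalpy at ωB97M-V/def2-TZVP//B3LYP-D3(BJ)/def2-SVP in the gas phase. Then we write a barrier that comes to 22.7 kcal/mol above the separated molecules, in free energy (harmonic, 1 atm) at ωB97M-V/def2-TZVP//B3LYP-D3(BJ)/def2-SVP in the gas phase. A different treatment of the low modes gives a barrier that comes to 24.1 kcal/mol above the separated molecules, in free energy (low modes after Grimme, 1 atm) at ωB97M-V/def2-TZVP//B3LYP-D3(BJ)/def2-SVP in the gas phase. Let us go back to the harmonic modes and change the standard state, which brings us to a barrier that comes to 20.8 kcal/mol above the separated molecules, in free energy (harmonic, 1 M) at ωB97M-V/def2-TZVP//B3LYP-D3(BJ)/def2-SVP in the gas phase. The low modes after Grimme at that same standard state leave a barrier that comes to 22.2 kcal/mol above the separated molecules, in free energy (low modes after Grimme, 1 M) at ωB97M-V/def2-TZVP//B3LYP-D3(BJ)/def2-SVP in the gas phase.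

Where do we start the count? The other starting point gives a barrier that comes to 15.6 kcal/mol above the complex of the two partners, in electronic energy at ωB97M-V/def2-TZVP//B3LYP-D3(BJ)/def2-SVP in the gas phase. The free-energy count from the complex stands at a barrier that comes to 17.1 kcal/mol above the complex of the two partners, in free energy (harmonic, 1 atm) at ωB97M-V/def2-TZVP//B3LYP-D3(BJ)/def2-SVP in the gas phase.

Where does the step lead? We find a -92.1 kcal/mol reaction energy between the minima at the two ends of the path, in electronic energy at ωB97M-V/def2-TZVP//B3LYP-D3(BJ)/def2-SVP in the gas phase. We note a -85.1 kcal/mol reaction energy between the minima at the two ends of the path, in electronic energy at B3LYP-D3(BJ)/def2-SVP in the gas phase. We write a -97.6 kcal/mol reaction energy between the separate, relaxed molecules of the two sides, in electronic energy at ωB97M-V/def2-TZVP//B3LYP-D3(BJ)/def2-SVP in the gas phase. The blind forecast of -62.0 kcal/mol for the reaction energy in electronic energy between the separate, relaxed molecules of the two sides at ωB97M-V/def2-TZVP//B3LYP-D3(BJ)/def2-SVP in the gas phase turned out 35.6 kcal/mol too high.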